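`C[C:3](C)([C:8]#N)[C:4]#[C:6][NH2:1]`

A: Two bonds carry this step. C3-C8 breaks and C8-C4 forms, so the cyano group leaves the quaternary carbon C3 and lands on its neighbour C4. The starting molecule is `C[C:3](C)([C:8]#N)[C:4]#[C:6][NH2:1]`, with two methyl groups and the cyano group on C3 and the amino group N1 at the other end of the alkyne.

B: And what is left when the group has moved?

A: `C[C:3](C)=[C:4]([C:8]#N)[C-:6]=[NH2+:1]`. As drawn, C3-C4 rises to a double bond and the alkyne bond C4-C6 drops to a single bond. N1-C6 rises to a double bond, which puts a formal positive charge on N1 and a formal negative charge on C6.

B: What does the saddle point look like?

A: C3, C4 and C8 form a three-membered ring there, and a bond that changes lies outside that ring.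

B: Then the open questions are these. How high is the barrier at the level that gave the geometries? What do the other levels give as single points on those geometries? By how much does each differ from the geometry's own level?

A: The convention comes before any energy: the level is B3LYP-D3(BJ)/def2-SVP in the gas phase and the energies are given in electronic energy, unless something else is named; a barrier is counted from the minimum at the reactant end of the path.

B: Now the barriers.

A: With the saddle point and the minima on both sides kept as optimised at B3LYP-D3(BJ)/def2-SVP, the barrier in electronic energy above the minimum at the reactant end of the path in the gas phase comes to 54.2 kcal/mol at B3LYP-D3(BJ)/def2-SVP, 62.8 kcal/mol at M06-2X/def2-TZVP and 62.0 kcal/mol at ωB97M-V/def2-TZVP.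

B: And the two ends of the path against each other?

A: The geometry's own level yields a -2.6 kcal/mol reaction energy in electronic energy between the minima at the two ends of the path at B3LYP-D3(BJ)/def2-SVP in the gas phase. The next level returns a 3.0 kcal/mol reaction energy in electronic energy between the minima at the two ends of the path at M06-2X/def2-TZVP//B3LYP-D3(BJ)/def2-SVP in the gas phase. For the remaining level the calculation finds a 0.1 kcal/mol reaction energy in electronic energy between the minima at the two ends of the path at ωB97M-V/def2-TZVP//B3LYP-D3(BJ)/def2-SVP in the gas phase.

B: Then the shifts of the barrier, in the same order of levels.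

A: Set against B3LYP-D3(BJ)/def2-SVP, M06-2X/def2-TZVP//B3LYP-D3(BJ)/def2-SVP raises the barrier, counted from the minimum at the reactant end of the path, by 8.6 kcal/mol, both in electronic energy in the gas phase.

B: And the other level?

A: Set against B3LYP-D3(BJ)/def2-SVP, ωB97M-V/def2-TZVP//B3LYP-D3(BJ)/def2-SVP raises the barrier, counted from the minimum at the reactant end of the path, by 7.7 kcal/mol, both in electronic energy in the gas phase.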